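The ring of `C[Si](C)(C)[c:2]1c(=O)o[cH:5][cH:1][cH:7]1` carries the trimethylsilyl group on C2, and C2 is also joined to the ester carbonyl carbon. At the other side of the ring, C5 bears a hydrogen and is joined to the ring oxygen. In `FC(F)[C:9]#[CH:3]`, C9 carries the difluoromethyl group and C3 bears a hydrogen. The step as drawn is `C[Si](C)(C)[c:2]1c(=O)o[cH:5][cH:1][cH:7]1.FC(F)[C:9]#[CH:3]>>C[Si](C)(C)[C@:2]12C(=O)O[C@H:5]([CH:1]=[CH:7]1)[C:9](C(F)F)=[CH:3]2`. The step drawn here, read from left to right, is a Diels-Alder reaction of a 2-pyrone with an alkyne. The new bonds are C2-C3 and C5-C9. In the drawn product, C7-C1 rises to a double bond, while C2-C7 and C1-C5 each drop to a single bond and C3-C9 drops from a triple to a double bond.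

The forecaster reasoned that neither partner could support a zwitterion or a diradical well enough to give an intermediate, and it concluded that the path would run in one stage. The forecaster mistakenly reasoned that C5 would be the more nucleophilic end of the diene, since it would feel the lone pair of the ring oxygen; in fact that lone pair makes the far end, C2, the more nucleophilic one. It reasoned, probably wrongly, that the difluoromethyl group would leave C9 the more electrophilic alkyne carbon; such a group usually makes the far carbon, here C3, the more electrophilic one. The forecaster concluded that C5-C9 should change before C2-C3. The forecaster pictured a central transition state. The forecaster reasoned that the pyrone would give up ring stabilisation, that the alkyne unit would have to bend, and that the match of two electron-poor partners would be mediocre. It judged the barrier from these costs.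

Unless something else is named, an energy here is an electronic energy at B3LYP-D3(BJ)/def2-SVP in the gas phase, and a barrier is counted from the complex of the two partners. Likewise, the charges are IAO charges and the bond orders are of Wiberg's kind, in the IAO basis.

The atoms to watch along the path are C2, C3, C5 and C9. At 1% of the stretch of the path in which the bonds change the electronic energy at B3LYP-D3(BJ)/def2-SVP in the gas phase is 15.2 kcal/mol above the complex of the two partners, with C2-C3 at 2.67 Å (bond order 0.05), C5-C9 at 2.65 Å (0.05).

Where does the transition state lie? The transition state comes at 42% of the stretch of the path in which the bonds change. The blind forecast that the transition state would be central does not hold: the two forming bonds have made 33% of their change in bond order at the transition state, on average: by that measure (under 40% early, over 60% late) it is early; where it lies on the way, in per cent of the stretch, is another measure.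

How high is that saddle point? The calculation finds a 27.1 kcal/mol barrier in electronic energy above the complex of the two partners at ωB97M-V/def2-TZVP//B3LYP-D3(BJ)/def2-SVP in the gas phase. Next comes a 25.7 kcal/mol barrier in electronic energy above the complex of the two partners at B3LYP-D3(BJ)/def2-SVP in the gas phase. The blind forecast of 25.0 kcal/mol for the barrier in electronic energy above the complex of the two partners at B3LYP-D3(BJ)/def2-SVP in the gas phase was 0.7 kcal/mol too low, which counts as a hit.

Do C5-C9 and C2-C3 change together or one after the other? The blind forecast that C5-C9 would change before C2-C3 along the path stays open: the calculation does not settle it. For the two bonds taken singly, C5-C9 reaches half of its change at 51% of the stretch of the path in which the bonds change, and C2-C3 reaches half of its change at 55% of that stretch. The blind forecast that the path would run in one stage holds: along the path the bonds change in one stage.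

The same atoms, C2, C3, C5 and C9, are the ones to read once more on the far side of the saddle point. At 98% of the stretch of the path in which the bonds change the electronic energy at B3LYP-D3(BJ)/def2-SVP in the gas phase is 14.0 kcal/mol below the complex of the two partners, with C2-C3 at 1.69 Å (bond order 0.91), C5-C9 at 1.56 Å (0.94). The point at 98% of that stretch is not the path's end: its energy stands 15.4 kcal/mol above the minimum at the product end of the path. The calculation gives a -29.4 kcal/mol reaction energy in electronic energy between the minima at the two ends of the path at B3LYP-D3(BJ)/def2-SVP in the gas phase.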